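Trust only what is drawn, to begin with. In the reactant `C[C:6](CC1OCCO1)([CH3:5])[N+:7](=[O:2])[O-:8]`, C6 carries four groups: the nitro group through N7, the methyl carbon C5, a second methyl group, and a methylene that leads on to a ring. That ring is five-membered and holds two oxygen atoms. It bears no label in the drawing, and it stands unchanged on the other side of the arrow. On N7 sit O2, drawn with a double bond, and O8, drawn with the negative charge, while N7 itself carries the positive one. The hydrogen that transfers is H5, on C5, and C5 stands right next to C6, the carbon that holds the nitro group.

The step as drawn is `C[C:6](CC1OCCO1)([CH3:5])[N+:7](=[O:2])[O-:8]>>C[C:6](CC1OCCO1)=[CH2:5].[N:7](=[O:2])[OH:8]`. As drawn, from left to right, this step is a five-centre loss of nitrous acid from a nitroalkane.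

Now read the two sides against each other. One molecule on the left becomes two on the right. H5-C5 breaks, C6-N7 breaks, and H5-O8 forms in the same step. C5-C6 rises to a double bond, which leaves C5 a methylene end in `[CH2:5]=[C:6](C)CC1OCCO1`. O8 ends up holding the former H5 in `[O:2]=[N:7][OH:8]`, and N7 stays bonded to O2 and O8. The other methyl group on C6 stays as drawn.

So much for the drawing; any claim beyond it needs its terms stated. What follows is electronic energy at B3LYP-D3(BJ)/def2-SVP in the gas phase, with each barrier counted from the minimum at the reactant end of the path, wherever nothing else is named. The bond orders are of Wiberg's kind, in the IAO basis.

What do C6-N7, H5-C5 and H5-O8 measure partway along? Once 26% of the stretch of the path in which the bonds change lies behind, the electronic energy at B3LYP-D3(BJ)/def2-SVP in the gas phase has come to 17.3 kcal/mol above the minimum at the reactant end of the path; H5-O8 measures 1.99 Å (bond order 0.04), H5-C5 measures 1.10 Å (0.90), C6-N7 measures 1.90 Å (0.60).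

Next comes the saddle point, which a sceptic wants located. Where does the transition state lie? 80% of the stretch of the path in which the bonds change lies before the transition state.

How far have the three bonds gone there? At the transition state the three forming and breaking bonds stand, on average, at 63% of their change in bond order; under 40% counts as early and over 60% as late, so it is late; the per cent of the stretch measures something else, the place on the way.

How high does the transition state stand? The climb comes to a barrier of 43.3 kcal/mol in electronic energy above the minimum at the reactant end of the path at B3LYP-D3(BJ)/def2-SVP in the gas phase. Beside it stands a barrier of 46.3 kcal/mol in electronic energy above the minimum at the reactant end of the path at ωB97M-V/def2-TZVP//B3LYP-D3(BJ)/def2-SVP in the gas phase.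

Has H5 reached O8, and what remains of C6-N7? Once 99% of the stretch of the path in which the bonds change lies behind, the electronic energy at B3LYP-D3(BJ)/def2-SVP in the gas phase has come to 33.7 kcal/mol above the minimum at the reactant end of the path; H5-O8 measures 1.00 Å (bond order 0.73), H5-C5 measures 1.78 Å (0.09), C6-N7 measures 2.36 Å (0.05).

At 99% of that stretch the path is not yet at its end: the energy there lies 17.8 kcal/mol above the minimum at the product end of the path. The whole step comes to a 15.9 kcal/mol reaction energy in electronic energy between the minima at the two ends of the path at B3LYP-D3(BJ)/def2-SVP in the gas phase.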